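`C/[N+:5]([CH2-:8])=[CH:1]/[C:4](C)=O.C[C:6]#[C:9]CO>>C[N:5]1[CH2:8][C:6](C)=[C:9](CO)[C@H:1]1[C:4](C)=O`

`C/[N+:5]([CH2-:8])=[CH:1]/[C:4](C)=O.CC[C:9]#[C:6]C>>CC[C:9]1=[C:6](C)[CH2:8][N:5](C)[C@H:1]1[C:4](C)=O`

One class holds both reactions shown: taken from left to right as drawn, either one is a 1,3-dipolar cycloaddition of an azomethine ylide to an alkyne.

Both the hydroxymethyl member and the ethyl member have one and the same azomethine ylide on the left-hand side: N5 carries a methyl group, the methylene end C8 and a double bond to C1, and C1 carries an acetyl group through C4. The other molecule on the left-hand side is an alkyne with a methyl group on C6. The right-hand side of each reaction is a single molecule with a five-membered ring that holds one nitrogen atom and one carbon-carbon double bond. That ring runs through N5, C8, C6, C9 and C1. The right-hand side has two bonds that the left-hand side lacks: C1-C9 and C8-C6. No bond breaks: C9-C6, a triple bond on the left-hand side, is a double bond on the right-hand side, and the double bond between the nitrogen and C1 is a single bond there. The formal charges on N5 and C8 are gone. The one group that is changed is a hydroxymethyl group in the hydroxymethyl member and an ethyl group in the ethyl member. On the left-hand side it stands on the alkyne carbon C9, and on the right-hand side on the ring carbon C9, bonded to C1 and C6. On both sides the group is attached directly to an atom whose bonds change.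

Both reaction energies are defined alike: the difference between the separate, relaxed molecules of the two sides, with the left-hand side subtracted; the four reaction energies are computed at B3LYP-D3(BJ)/def2-SVP for the gas phase; the same structures, optimised at B3LYP-D3(BJ)/def2-SVP, are used for both kinds of energy, and the harmonic frequencies come from that level; reaction energies are ranked with their signs, the more negative being the lower, and not ranked at 1.0 kcal/mol or less apart; in the zero-point-corrected energy each molecule's electronic energy is raised by the zero-point energy of its harmonic vibrations. The hydroxymethyl member has a reaction energy of -72.4 kcal/mol in electronic energy, the ethyl member one of -67.4 kcal/mol: the hydroxymethyl member is lower in reaction energy by 5.0 kcal/mol. In the zero-point-corrected energy, -68.0 kcal/mol is computed as the reaction energy of the hydroxymethyl member, -63.5 kcal/mol as that of the ethyl member; the hydroxymethyl member's reaction energy is the lower of the two, by 4.5 kcal/mol. The ethyl member's reaction energy less the hydroxymethyl member's equals the energy of an exchange on paper, in which the ethyl member's reaction runs forwards and the hydroxymethyl member's backwards. The step from electronic energy to the zero-point-corrected energy changes the reaction energy of the hydroxymethyl member by +4.4 kcal/mol and that of the ethyl member by +3.9 kcal/mol; that takes the difference from +5.0 kcal/mol to +4.5 kcal/mol: a change of 0.5 kcal/mol. For this class the count runs over 876 pairs, which draw on 582 reactions: by size, reaction energies shift by 4.7 kcal/mol in the median and differences change by 0.3 kcal/mol; eight in ten differences change by no more than 0.7 kcal/mol; 763 pairs can be ranked in electronic energy, and in the zero-point-corrected energy the ranking is unchanged in 748, reversed in none and lost, as too close, in 15; this pair is one of the pairs counted for the class. In the case of one more pair from this class, no correction is applied: the difference in electronic energy is taken over in the zero-point-corrected energy, and eight times out of ten that misses by 0.7 kcal/mol or less; the lower member stays the lower in 748 of 763 pairs that can be ranked; one reaction energy alone shifts by 4.7 kcal/mol in the median, at least double the 0.3 kcal/mol of a difference; whether the harmonic treatment is right in itself, these counts do not say. In this pair the difference changes by 0.5 kcal/mol, within the rule's 0.7 kcal/mol; in electronic energy as in the zero-point-corrected energy, the lower reaction energy belongs to the hydroxymethyl member.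

How often such an estimate holds was counted on some computed cases of the class; for further cases it may hold less often.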